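The bonds to make and break can be read off `c1cncc(/[CH:6]=[CH:3]/[CH2:8][SiH3:5])c1>>c1cncc([C@@H:6]([SiH3:5])[CH:3]=[CH2:8])c1`: Si5-C6 forms and Si5-C8 breaks. As drawn, from left to right, this step is a 1,3-silyl shift of an allylsilane.

What becomes of the carbon chain that carries the silyl group? In the reactant, C8 is a methylene group bonded to Si5, and C3 joins it to C6, which stands on the pyridine ring. In the product, C6 carries Si5, the pyridine ring and C3, and C8 is a methylene end. C3-C6 drops to a single bond and C8-C3 rises to a double bond. The pyridine ring is drawn alike on both sides.

Where do the structures of the path come from? The saddle point and the minima on both sides were optimised at B3LYP-D3(BJ)/def2-SVP, and each other level named here is a single point on those geometries. Two questions are open. How high is the barrier to carrying Si5 from C8 to C6? And how far does that number differ from one level to another?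

The answer begins at the level of the geometry. The level is B3LYP-D3(BJ)/def2-SVP in the gas phase, the energies are given in electronic energy and a barrier is counted from the reactant at its lowest located minimum, unless something else is named. For this silyl shift, the calculation finds a barrier of 48.3 kcal/mol in electronic energy above the reactant at its lowest located minimum at B3LYP-D3(BJ)/def2-SVP in the gas phase. The step also carries a reaction energy of 6.3 kcal/mol in electronic energy between the reactant and the product, each at its lowest located minimum at B3LYP-D3(BJ)/def2-SVP in the gas phase.

What does B3LYP-D3(BJ)/6-31G(d) give for the same step? On those geometries it yields a barrier of 48.5 kcal/mol in electronic energy above the reactant at its lowest located minimum at B3LYP-D3(BJ)/6-31G(d)//B3LYP-D3(BJ)/def2-SVP in the gas phase. Beside it stands a reaction energy of 6.4 kcal/mol in electronic energy between the reactant and the product, each at its lowest located minimum at B3LYP-D3(BJ)/6-31G(d)//B3LYP-D3(BJ)/def2-SVP in the gas phase. And the shift? From B3LYP-D3(BJ)/def2-SVP to B3LYP-D3(BJ)/6-31G(d)//B3LYP-D3(BJ)/def2-SVP the barrier, counted from the reactant at its lowest located minimum, moves by 0.2 kcal/mol: the two values count as about the same; both barriers are in electronic energy in the gas phase.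

The next question belongs to M06-2X/6-31G(d). On the same geometries it comes to a barrier of 47.6 kcal/mol in electronic energy above the reactant at its lowest located minimum at M06-2X/6-31G(d)//B3LYP-D3(BJ)/def2-SVP in the gas phase. For the two ends of the step, this level has a reaction energy of 5.6 kcal/mol in electronic energy between the reactant and the product, each at its lowest located minimum at M06-2X/6-31G(d)//B3LYP-D3(BJ)/def2-SVP in the gas phase. How large is the shift here? From B3LYP-D3(BJ)/def2-SVP to M06-2X/6-31G(d)//B3LYP-D3(BJ)/def2-SVP the barrier, counted from the reactant at its lowest located minimum, moves by 0.7 kcal/mol: the two values count as about the same; both barriers are in electronic energy in the gas phase.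

What happens with the basis set of M06-2X/6-311+G(d,p)? The calculation arrives at a barrier of 46.9 kcal/mol in electronic energy above the reactant at its lowest located minimum at M06-2X/6-311+G(d,p)//B3LYP-D3(BJ)/def2-SVP in the gas phase. The two ends of the step are separated by a reaction energy of 4.5 kcal/mol in electronic energy between the reactant and the product, each at its lowest located minimum at M06-2X/6-311+G(d,p)//B3LYP-D3(BJ)/def2-SVP in the gas phase. Set against the level of the geometry, from B3LYP-D3(BJ)/def2-SVP to M06-2X/6-311+G(d,p)//B3LYP-D3(BJ)/def2-SVP the barrier, counted from the reactant at its lowest located minimum, falls by 1.4 kcal/mol; both barriers are in electronic energy in the gas phase.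

One level remains, ωB97X-D/def2-TZVP. On those geometries it brings a barrier of 48.3 kcal/mol in electronic energy above the reactant at its lowest located minimum at ωB97X-D/def2-TZVP//B3LYP-D3(BJ)/def2-SVP in the gas phase. With it comes a reaction energy of 5.4 kcal/mol in electronic energy between the reactant and the product, each at its lowest located minimum at ωB97X-D/def2-TZVP//B3LYP-D3(BJ)/def2-SVP in the gas phase. What is the shift for this last level? From B3LYP-D3(BJ)/def2-SVP to ωB97X-D/def2-TZVP//B3LYP-D3(BJ)/def2-SVP the barrier, counted from the reactant at its lowest located minimum, moves by 0.0 kcal/mol: the two values count as about the same; both barriers are in electronic energy in the gas phase.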